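The ring of five atoms in which the bonds change at the saddle point of `N#C[C:7]#[N+:1][O-:4].O=C/[CH:6]=[CH:3]/Cl>>N#C[C:7]1=[N:1][O:4][C@H:6](C=O)[C@H:3]1Cl` runs from C7 to N1, on to O4, to C6, to C3 and back to C7. Three of these atoms come from the nitrile oxide `N#C[C:7]#[N+:1][O-:4]`: C7 carries a cyano group and is joined by a triple bond to N1, and N1, with a formal positive charge, is bonded to O4, with a formal negative charge. The other two come from the alkene `O=C/[CH:6]=[CH:3]/Cl`, where C6 bears a formyl group, C3 bears a chlorine atom, and these two substituents stand trans across the double bond. The two ends of the nitrile oxide, C7 and O4, are the atoms that find new partners, and the two carbons of the alkene are those partners. As drawn, C7-C3 forms and O4-C6 forms. The oxygen lands on the carbon with the formyl group, and C7 on the carbon with the chlorine atom. C3-C6 drops to a single bond, and C7-N1 drops to a double bond. Each of these two multiple bonds gives up one bond, and the two new single bonds take their place. The product `N#C[C:7]1=[N:1][O:4][C@H:6](C=O)[C@H:3]1Cl` is a closed ring with N1 and O4 adjacent, a double bond between C7 and N1, and a formal charge on none of its atoms. The cyano group stays on C7, the formyl group on C6 and the chlorine atom on C3. C6 and C3 each carry a hydrogen and are stereocentres as drawn. At the saddle point, the C=O of the formyl group is s-cis to the reacting C3-C6 double bond.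

No structure was relaxed in a solvent: each number there rests on single points at the gas-phase geometries and is set against the gas phase; energies are electronic, at B3LYP-D3(BJ)/def2-SVP, the barrier counted from the complex of the two partners; 0.5 kcal/mol or less counts as about the same. The calculation gives this step a barrier of 15.8 kcal/mol in the gas phase. The saddle point in question is the one at which C7-C3 and O4-C6 form. For acetonitrile, the conductor-like model lowers the barrier by 0.1 kcal/mol; SMD raises it by 0.1 kcal/mol: both count as about the same as in the gas phase. For toluene, the conductor-like model leaves the barrier unchanged to the tenth of a kcal/mol; SMD raises it by 0.5 kcal/mol: both count as about the same as in the gas phase. In the conductor-like model the barrier comes out about the same in acetonitrile and in toluene: 0.1 kcal/mol apart. Charges are IAO charges. The labelled atoms are C7, N1 and O4 of the nitrile oxide and C6 and C3 of the alkene, and at them C7-C3 and O4-C6 form, C3-C6 drops to a single bond and C7-N1 drops to a double bond. Signs aside, the labelled atoms bear 0.17 e less charge at the transition state than at the reactant end of the path. Take 100 steps computed alike whose labelled atoms bear over 0.10 e less charge, signs aside, at the transition state: acetonitrile in the conductor-like model lowers the barrier in 31 of them, leaves it about the same in 37 and raises it in 32; this step is among the 37 with about the same barrier; in SMD acetonitrile leaves this step's barrier about the same.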